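In `C[C@H:1]1[C:5](=[O:3])[CH2:8][CH:4]=[C:2]1Br>>C/[CH:1]=[C:2](\Br)[CH:4]=[CH2:8].[C-:5]#[O+:3]`, the groups can be read off atom by atom. C1 carries a methyl group and one hydrogen and is the one stereocentre of the ring. C2 carries the bromine and is joined to C1 on one side and, by the ring's double bond, to C4 on the other. C4 carries one hydrogen, C8 is a methylene group, and C5 is the carbonyl carbon, with O3 on it. Going round, C1, C5, C8, C4 and C2 close a five-membered ring, and the carbonyl carbon stands between C1 and C8.

What leaves the ring? The right-hand side shows `[C-:5]#[O+:3]`, carbon monoxide, and that molecule holds C5 and O3. To go free, C5 has to part from both of its ring neighbours, so C1-C5 breaks and C8-C5 breaks in the same step. Two bonds break and none forms. C5-O3 rises to a triple bond.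

What becomes of the remaining ring carbons? They make up the open chain `[CH2:8]=[CH:4]/[C:2](Br)=[CH:1]/C`, with the methyl group still on C1 and the bromine still on C2. The bond from C2 to bromine and the bond from C1 to the methyl group stand on both sides of the arrow. C1 and C4 keep one hydrogen each, and C8 keeps both of its hydrogens.

How are the bonds of that chain arranged? C1-C2 rises to a double bond, and C4-C8 rises to a double bond. The ring's double bond gives way, and C2-C4 drops to a single bond. C1, the stereocentre of the ring, is a double-bond carbon in the chain, and C8 is its methylene end.

How high does the saddle point of this step stand?

Each number in a solvent rests on single points at the gas-phase geometries, in electronic energy at B3LYP-D3(BJ)/def2-SVP, and is set against the gas phase; the barrier is counted from the minimum at the reactant end of the path; up to 0.5 kcal/mol counts as about the same. For this loss of carbon monoxide the calculation finds a barrier of 51.8 kcal/mol in the gas phase.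

Acetonitrile raises the barrier by 1.7 kcal/mol in the conductor-like model and raises it by 3.2 kcal/mol in SMD. Toluene raises the barrier by 1.0 kcal/mol in the conductor-like model and raises it by 2.5 kcal/mol in SMD. In the conductor-like model the barrier comes out 0.7 kcal/mol higher in acetonitrile than in toluene.

The charges are IAO charges. The labelled atoms are the ring carbons C1, C2, C4, C5 and C8 and the carbonyl oxygen O3, and at them C1-C5 and C8-C5 break, C1-C2 and C4-C8 rise to double bonds, C2-C4 drops to a single bond and C5-O3 rises to a triple bond. At the transition state the labelled atoms bear 0.40 e less charge, signs aside, than at the reactant end of the path. Of every 100 steps computed alike whose labelled atoms bear over 0.10 e less charge, signs aside, at the transition state, acetonitrile in the conductor-like model lowers the barrier in 31, leaves it about the same in 36 and raises it in 33: this step is one of the 33 with the higher barrier; in SMD acetonitrile raises this step's barrier.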